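`COC[C:9](C(C)C)=[O+:1][BH3-:7]`

Which of H7-C9 and B7-H7 is made, and which is broken, in `COC[C:9](C(C)C)=[O+:1][BH3-:7]>>COC[C@@H:9](C(C)C)[O:1][BH2:7]`? As drawn, from left to right, this step is a hydride shift from boron to carbon in the Lewis adduct of a borane and a carbonyl compound.

H7-C9 forms and B7-H7 breaks: H7 passes from B7 to C9. C9-O1 drops to a single bond.

What are the two molecules? The reactant is a ketone whose oxygen O1 is bonded to boron B7. B7 carries three hydrogens, H7 among them, with a formal negative charge, and O1 has a formal positive charge. The product is a neutral alkoxyborane, with O1 singly bonded to C9 and B7, and two hydrogens on B7.

What sits at C9? The reactant has an isopropyl group and a methoxymethyl group there. With H7 added, C9 bears four different substituents and is drawn as a stereocentre.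

All barriers rest on electronic energies from B3LYP-D3(BJ)/def2-SVP; a solvent model enters by single points alone, on the geometries optimised in the gas phase; each barrier stands above the reactant at its lowest located minimum.

For this step the calculation gives a barrier of 17.2 kcal/mol in the gas phase and of 19.1 kcal/mol in a conductor-like polarizable continuum model of acetonitrile: the change of medium shifts the barrier by +1.9 kcal/mol.

In the class as counted, 257 steps, a median shift of +2.8 kcal/mol is found, and a span of +2.0 kcal/mol to +3.4 kcal/mol for eight of ten; this step is one of the counted; it lies below that span.

If a further step of this class is in question, its barrier in the gas phase plus 2.8 kcal/mol stands for the one in the conductor-like model of acetonitrile, in most cases within 0.8 kcal/mol (so far does the span reach from its median); such a margin leaves the continuum model's own error aside.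

For the step at hand, 17.2 kcal/mol plus 2.8 kcal/mol gives 20.0 kcal/mol, while the conductor-like model of acetonitrile gives 19.1 kcal/mol; the two lie 0.9 kcal/mol apart, outside the margin; with nothing added the gap would be 1.9 kcal/mol.

How often such an estimate holds was counted on some computed cases of the class; for further cases it may hold less often.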